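`c1ccc([CH2:3]/[CH:5]=[CH:7]\[CH:4]=[CH2:1])cc1>>c1ccc(/[CH:3]=[CH:5]/[CH:7]=[CH:4]\[CH3:1])cc1` and `Cl[CH2:3]/[CH:5]=[CH:7]\[CH:4]=[CH2:1]>>Cl/[CH:3]=[CH:5]/[CH:7]=[CH:4]\[CH3:1]`.

The two reactions drawn here belong to one class: read from left to right, each is a [1,5]-sigmatropic hydrogen shift.

The two reactions differ at one place, the group on C3: a phenyl ring in the phenyl member, a chlorine atom in the chloro member. The rest of each reactant is the same open chain of five carbons, read as C1, C4, C7, C5, C3. C1 is a terminal methylene carbon, joined to C4 by a double bond; a single bond links C4 to C7; C7 and C5 share a second double bond, drawn cis; a single bond links C5 to C3. C3 is a saturated carbon that carries two hydrogens, H3 among them, besides the varied group. Each reactant is a conjugated diene. In both members H3-C3 breaks and H3-C1 forms. Along the chain, C3-C5 rises to a double bond, C5-C7 drops to a single bond, C7-C4 rises to a double bond and C4-C1 drops to a single bond. The varied group sits directly on C3, an atom that loses a bond, at the opposite end of the chain from C1. Each product is again a conjugated diene, with a methyl group at C1, a cis double bond between C7 and C4, and a trans double bond between C3 and C5. The phenyl ring or the chlorine atom stays on C3, now a carbon of that trans double bond.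

The geometries come from B3LYP-D3(BJ)/def2-SVP for both levels; every barrier below is an electronic energy in the gas phase; no lower barrier is named where the two lie within 1.0 kcal/mol; a barrier means, for both members, the height above the reactant at its lowest located minimum.

The phenyl member comes to a barrier of 31.1 kcal/mol at B3LYP-D3(BJ)/def2-SVP, the chloro member to one of 33.1 kcal/mol; between the two lies a gap of 2.0 kcal/mol, the phenyl member being the lower.

For the phenyl member the barrier at ωB97M-V/def2-TZVP is 35.4 kcal/mol, for the chloro member it is 36.9 kcal/mol: the two lie 1.5 kcal/mol apart, and the phenyl member has the lower barrier.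

The change from B3LYP-D3(BJ)/def2-SVP to ωB97M-V/def2-TZVP moves the phenyl member's barrier by +4.3 kcal/mol and the chloro member's by +3.8 kcal/mol; taken as the chloro member's barrier less the phenyl member's, the gap is +2.0 kcal/mol at B3LYP-D3(BJ)/def2-SVP and +1.5 kcal/mol at ωB97M-V/def2-TZVP, a move of 0.5 kcal/mol.

Taking the counted pairs of the class together, 146 pairs of 105 reactions, by size, the median move is 2.5 kcal/mol for a barrier and 0.6 kcal/mol for a gap, and eight gaps of ten move by 0.9 kcal/mol or less; counted over the 58 pairs whose gap is called at B3LYP-D3(BJ)/def2-SVP: the same order at ωB97M-V/def2-TZVP in 43, the other order in none, too close to call in 15; this pair is among those counted.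

Turning to a further pair of the class, the gap at B3LYP-D3(BJ)/def2-SVP stands for the gap at ωB97M-V/def2-TZVP, give or take 0.9 kcal/mol in eight cases of ten; the barriers themselves move at least twice as far: 2.5 kcal/mol in the median against 0.6 kcal/mol; how true either level is lies outside these numbers.

Here the gap moves by 0.5 kcal/mol and so lies within the 0.9 kcal/mol that eight of ten keep; the order of the two holds, with the phenyl member the lower at B3LYP-D3(BJ)/def2-SVP as at ωB97M-V/def2-TZVP.

How often such an estimate holds was counted on some computed cases of the class; for further cases it may hold less often.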